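`[CuH:5]<-1<-2(<-[P:3](C)(c3c(cccc3)[P]2(C)C)C)<-[CH:1](CNc2sc(C(=O)c3ccc(F)cc3)c(N)n2)=[CH2:4]1`

Next to Cu5 we have H5 as a hydride, the alkene carbons C1 and C4 held side-on, and P3 with its partner phosphorus. C1 also carries an aminomethyl arm, and that arm ends in a ring of sulfur and nitrogen bearing an amino group and a fluorobenzoyl group. We put the whole step on the board: `[CuH:5]<-1<-2(<-[P:3](C)(c3c(cccc3)[P]2(C)C)C)<-[CH:1](CNc2sc(C(=O)c3ccc(F)cc3)c(N)n2)=[CH2:4]1>>[Cu:5]<-1([C@@H:1](CNc2nc(c(C(c3ccc(cc3)F)=O)s2)N)[CH3:4])<-[P](c2c(cccc2)[P:3]1(C)C)(C)C`

The step is the shift of a hydride from copper to the end carbon of a bound alkene. As the drawing has it, C4-H5 forms, and Cu5-H5 and Cu5-C4 break. The ligands of Cu5 at the start include bis(dimethylphosphino)benzene. Before we read any values, we write down where they come from. OrbMol v2 (a neural network potential) provided the energies and geometries; OrbMol v2 aims to copy ωB97M-V/def2-TZVPD, and a small network taught at this level on similar steps corrected both geometries and energies.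

The drawing leaves us some questions. Which carbon takes H5, which carbon keeps the metal, and does the calculation choose between them? The drawing fixed the direction of addition, the calculation did not find it, and the direction with Cu5 on C4 is not told here. Does H5 have another target on this molecule, such as the ketone? Whether the hydride would take another group of the molecule first was not examined. Which spin state do we work in? The complex was treated as a singlet at all three points.

Now we let the geometry speak, and we follow H5 first, on its carbon side and then on its copper side. C4-H5 goes from 1.66 Å at the transition state to 1.09 Å after the step. Before the step Cu5-H5 is 1.59 Å, at the saddle point 1.60 Å. Next we turn to the alkene carbon that takes the hydrogen, and we watch its contact with the metal. Cu5-C4 comes to 2.08 Å at the saddle point, against 2.14 Å before the step and 2.91 Å after the step. The alkene bond itself tells its part of the story. At the transition state C1-C4 measures 1.43 Å; it is 1.36 Å before the step and 1.53 Å after the step. The new product is a copper alkyl, held through C1. Cu5-C1 is 2.01 Å after the step. For the chelate we take P3 as our probe. Cu5-P3 is 2.25 Å in the transition structure and 2.26 Å after the step.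

What does the whole step cost us? The measure is gas-phase electronic energy, from the first minimum. We read an 8.6 kcal/mol barrier for the forward climb. The barrier is that of a single starting conformer. The end lies 19.9 kcal/mol below the start. We also write down a barrier of 28.5 kcal/mol for the way back. Last, we add a note at the foot of the board. Zero-point energy is left out of the electronic energies, while a hydrogen moves in this step.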